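I start with the drawing, and I read it atom by atom. `C[C:7]1(C)[CH:1]=[C:3](Oc2ccccc2)[CH:5]=[CH:6][S:9]1>>C[C:7](C)=[CH:1]/[C:3](Oc1ccccc1)=[CH:5]\[CH:6]=[S:9]` On the left, the ring of the reactant has six atoms, one of them sulfur. S9 is bonded to C7 and to C6. C7 carries two methyl groups and is also bonded to C1. C6 and C5 each carry one hydrogen. C3 carries a phenoxy group through its oxygen, and that group stays on C3 on the right as well.

The step drawn here, read from left to right, is a six-electron ring opening of a 2H-thiopyran, in which the bond from sulfur to the saturated ring carbon breaks, to an open-chain thiocarbonyl compound with a cis middle double bond.

I go through the changes as drawn. S9-C7 breaks, and no new bond forms anywhere. C7-C1 rises to a double bond. C3-C5 rises to a double bond. S9-C6 rises to a double bond. C1-C3 drops to a single bond. C5-C6 drops to a single bond.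

I now have my questions. How high is the climb? From where do I count it? What happens to the number when I keep the geometries and change the level? And what does a continuum medium do to it?

I fix the count here: barriers are counted from the reactant at its lowest located minimum; unless something else is named they are given in electronic energy, in the gas phase, at ωB97M-V/def2-TZVP//B3LYP-D3(BJ)/def2-SVP.

The calculation gives a barrier of 27.3 kcal/mol in electronic energy above the reactant at its lowest located minimum at ωB97M-V/def2-TZVP//B3LYP-D3(BJ)/def2-SVP in the gas phase.

The path itself has a minimum at its reactant end, and that is a starting point of its own. From there I get a barrier of 26.7 kcal/mol in electronic energy above the minimum at the reactant end of the path at ωB97M-V/def2-TZVP//B3LYP-D3(BJ)/def2-SVP in the gas phase.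

I move on to the level of theory, with the structures held still. With the saddle point and the minima on both sides kept as optimised at B3LYP-D3(BJ)/def2-SVP, the barrier in electronic energy above the reactant at its lowest located minimum in the gas phase comes to 19.0 kcal/mol at B3LYP-D3(BJ)/def2-SVP, 17.8 kcal/mol at B3LYP/6-31G(d), 19.4 kcal/mol at B3LYP-D3(BJ)/def2-TZVP, 25.0 kcal/mol at ωB97X-D/def2-SVP and 27.3 kcal/mol at ωB97M-V/def2-TZVP.

I take the shifts one at a time, each against the level of the geometry. First, set against B3LYP-D3(BJ)/def2-SVP, B3LYP/6-31G(d)//B3LYP-D3(BJ)/def2-SVP lowers the barrier, counted from the reactant at its lowest located minimum, by 1.2 kcal/mol, both in electronic energy in the gas phase. Second, set against B3LYP-D3(BJ)/def2-SVP, B3LYP-D3(BJ)/def2-TZVP//B3LYP-D3(BJ)/def2-SVP moves the barrier, counted from the reactant at its lowest located minimum, by 0.4 kcal/mol, which counts as about the same, both in electronic energy in the gas phase. Third, set against B3LYP-D3(BJ)/def2-SVP, ωB97X-D/def2-SVP//B3LYP-D3(BJ)/def2-SVP raises the barrier, counted from the reactant at its lowest located minimum, by 6.0 kcal/mol, both in electronic energy in the gas phase.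

I add the solvents last. Going from the gas phase to a conductor-like polarizable continuum model of acetonitrile at B3LYP-D3(BJ)/def2-SVP, in electronic energy, moves the barrier, counted from the reactant at its lowest located minimum, by 0.8 kcal/mol, which counts as about the same. With its second model, going from the gas phase to the SMD (solvation model based on density) continuum model of acetonitrile at B3LYP-D3(BJ)/def2-SVP, in electronic energy, moves the barrier, counted from the reactant at its lowest located minimum, by 0.8 kcal/mol, which counts as about the same.

I turn to the second solvent. Going from the gas phase to a conductor-like polarizable continuum model of toluene at B3LYP-D3(BJ)/def2-SVP, in electronic energy, moves the barrier, counted from the reactant at its lowest located minimum, by 0.4 kcal/mol, which counts as about the same. With its second model, going from the gas phase to the SMD (solvation model based on density) continuum model of toluene at B3LYP-D3(BJ)/def2-SVP, in electronic energy, moves the barrier, counted from the reactant at its lowest located minimum, by 0.5 kcal/mol, which counts as about the same.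

One question remains: where does the step lead?

The step has a reaction energy in electronic energy between the minima at the two ends of the path at B3LYP-D3(BJ)/def2-SVP in the gas phase that comes to 13.0 kcal/mol.

It also has a reaction energy in electronic energy between the minima at the two ends of the path at ωB97M-V/def2-TZVP//B3LYP-D3(BJ)/def2-SVP in the gas phase that comes to 19.3 kcal/mol.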